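We begin with what sits on the reacting atoms in the step we have on the board: `C[C:5]([CH:1]=[CH2:6])=[CH2:4].c1cc(C[CH:8]=[O:2])ccn1>>C[C:5]1=[CH:1][CH2:6][O:2][C@H:8](Cc2ccncc2)[CH2:4]1`. In the diene, C5 carries the methyl group and C1 carries one hydrogen, while C4 and C6 are the two methylene ends. In the other molecule, C8 is the aldehyde carbon: it bears a hydrogen, O2, and a methylene group that leads to the pyridine ring, at the ring carbon opposite the nitrogen.

Reading across the arrow, two bonds form: C4-C8 and C6-O2. C5-C1 rises to a double bond, C4-C5 and C1-C6 each drop to a single bond, and C8-O2 drops to a single bond. The product is a six-membered ring that holds O2, with the methyl group still on C5 and the methylene group to the pyridine ring still on C8.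

The step drawn here, read from left to right, is a hetero-Diels-Alder reaction of a diene with a heterodienophile.

We locate the saddle point and the minima on both sides at B3LYP-D3(BJ)/def2-SVP, in the gas phase; every other level on our board is a single point on those geometries. At the saddle point the reacting atoms form a ring of six atoms, and the transition state is endo. Two questions now stand open. How high is the barrier for this step? And how far do the barrier and the reaction energy differ from level to level?

From here on, unless the sentence names something else, read every energy as electronic energy at B3LYP-D3(BJ)/def2-SVP in the gas phase and every barrier as measured from the separated molecules. The calculation gives an 18.0 kcal/mol barrier in electronic energy above the separated molecules at B3LYP-D3(BJ)/def2-SVP in the gas phase. For the two ends of the step we write down a reaction energy that comes to -29.9 kcal/mol in electronic energy between the separate, relaxed molecules of the two sides at B3LYP-D3(BJ)/def2-SVP in the gas phase.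

Now we keep this basis set and take away the dispersion term. That leaves a 25.9 kcal/mol barrier in electronic energy above the separated molecules at B3LYP/def2-SVP//B3LYP-D3(BJ)/def2-SVP in the gas phase. Beside it stands a reaction energy that comes to -23.9 kcal/mol in electronic energy between the separate, relaxed molecules of the two sides at B3LYP/def2-SVP//B3LYP-D3(BJ)/def2-SVP in the gas phase. At B3LYP-D3(BJ)/def2-SVP, in electronic energy, the D3(BJ) dispersion term lowers the barrier, counted from the separated molecules, by 7.9 kcal/mol.

We turn to the second functional on our list, which comes with a new basis set as well. Here the board gets a 19.1 kcal/mol barrier in electronic energy above the separated molecules at PBE0-D3(BJ)/def2-TZVP//B3LYP-D3(BJ)/def2-SVP in the gas phase. Its companion entry is a reaction energy that comes to -32.8 kcal/mol in electronic energy between the separate, relaxed molecules of the two sides at PBE0-D3(BJ)/def2-TZVP//B3LYP-D3(BJ)/def2-SVP in the gas phase. Set against B3LYP-D3(BJ)/def2-SVP, PBE0-D3(BJ)/def2-TZVP//B3LYP-D3(BJ)/def2-SVP raises the barrier, counted from the separated molecules, by 1.1 kcal/mol; both barriers are in electronic energy in the gas phase.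

The last two levels on the board share a third functional and differ in basis set, and we take them in turn. The first of them has a 21.2 kcal/mol barrier in electronic energy above the separated molecules at ωB97X-D/def2-SVP//B3LYP-D3(BJ)/def2-SVP in the gas phase. Next to that barrier we note a reaction energy that comes to -35.5 kcal/mol in electronic energy between the separate, relaxed molecules of the two sides at ωB97X-D/def2-SVP//B3LYP-D3(BJ)/def2-SVP in the gas phase. Set against B3LYP-D3(BJ)/def2-SVP, ωB97X-D/def2-SVP//B3LYP-D3(BJ)/def2-SVP raises the barrier, counted from the separated molecules, by 3.2 kcal/mol; both barriers are in electronic energy in the gas phase.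

The second of them has a 23.8 kcal/mol barrier in electronic energy above the separated molecules at ωB97X-D/6-311+G(d,p)//B3LYP-D3(BJ)/def2-SVP in the gas phase. Next to that barrier we note a reaction energy that comes to -29.2 kcal/mol in electronic energy between the separate, relaxed molecules of the two sides at ωB97X-D/6-311+G(d,p)//B3LYP-D3(BJ)/def2-SVP in the gas phase. Set against B3LYP-D3(BJ)/def2-SVP, ωB97X-D/6-311+G(d,p)//B3LYP-D3(BJ)/def2-SVP raises the barrier, counted from the separated molecules, by 5.8 kcal/mol; both barriers are in electronic energy in the gas phase.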